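`[RhH2+:4]<-1<-2(<-[CH2:3]=[CH:7]1c1c(c(=O)n(CCCC)nc1C)[NH2:6])(<-[P:8](C)(C)CC[P:1]2(C)C)<-[OH:5]C`

Next to the rhodium Rh4 sit its hydrides, H4 among them, and the side-on alkene C3-C7, whose carbon C7 carries a pyridazinone ring bearing an amino group N6, a methyl group, a ring carbonyl and a butyl group on nitrogen: `[RhH2+:4]<-1<-2(<-[CH2:3]=[CH:7]1c1c(c(=O)n(CCCC)nc1C)[NH2:6])(<-[P:8](C)(C)CC[P:1]2(C)C)<-[OH:5]C>>[RhH+:4]<-1([C@@H:7]([CH3:3])c2c(C)nn(c(=O)c2[NH2:6])CCCC)(<-[P:1](CC[P:8]1(C)C)(C)C)<-[OH:5]C`. In the starting complex Rh4 bears bis(dimethylphosphino)ethane and methanol. In kind, the step is an insertion of an alkene into one rhodium-hydrogen bond of a cationic dihydride. C3-H4 forms, and Rh4-H4 and Rh4-C3 pass into an agostic contact. At the start the alkene is already lined up with the bond from Rh4 to H4. Both energies and geometries were taken from a neural network potential, OrbMol v2.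

A blind forecast came first; the forecaster saw the structures, the kind of step and a remark on the starting form, and no number. The forecaster read H4 as already aligned with the side-on alkene on a cationic, electron-poor metal held by a compact, strongly donating chelate, an arrangement in which hydride transfer needs little activation, with the small methyl groups on phosphorus offering almost no resistance. With H4 going to the terminal carbon C3 and the metal sliding onto C7, the forecaster pictured a secondary, benzylic-type alkyl, its bond to the metal strengthened by the electron-poor ring. The amino group and ring carbonyl were taken to add some crowding near C7 (mistakenly for the carbonyl, as the other flanking group is the ring methyl), the amino group perhaps lending weak support to the opened site, while the methanol stayed on as a spectator. A little strain from rotating the ring, added to an intrinsically easy step, led the forecaster to a small barrier. Trading a metal-hydrogen bond and the alkene hold for a carbon-hydrogen bond and a metal-alkyl bond left a formally unsaturated centre, which the forecaster took a gas-phase cation to reward with agostic or neighbouring-group contact, hence a moderately downhill step. The saddle was judged fairly early, with Rh4-H4 stretched only a little.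

The calculation begins with the atoms at the metal. Rh4-H4 stands at 1.62 Å at the saddle, against 1.57 Å in the reactant form and 1.85 Å in the product form. For Rh4-H4 in the transition structure the forecast came to 1.68 Å, 0.06 Å too long. Rh4-C3 comes to 2.24 Å at the transition state, against 2.26 Å in the reactant form and 2.34 Å in the product form. C7-C3 is 1.42 Å in the transition state, against 1.38 Å in the reactant form and 1.50 Å in the product form. Rh4-C7 is 2.19 Å in the transition structure and 2.10 Å in the product form. In the product form C3-H4 reads 1.18 Å. At the end H4 and C3 are held by Rh4 in an agostic contact that is not drawn. No length is given for C3-H4 at the saddle, where the method is less sure. The chelate stays on the metal throughout the step. At the transition state Rh4-P8 comes to 2.34 Å; it is 2.40 Å in the reactant form and 2.23 Å in the product form. Rh4-P1 is 2.26 Å in the reactant form, 2.30 Å at the transition state and 2.35 Å in the product form. The methanol also stays on the metal, and H5···N6 is 1.8 Å in the reactant form, 1.7 Å at the transition state and 1.7 Å in the product form.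

OrbMol v2 imitates ωB97M-V/def2-TZVPD, and a small network taught at that level on similar steps corrected its electronic energies. Zero-point energy is not part of the electronic energies, and a hydrogen moves in this step. The complex is a singly charged cation, taken without a counterion. The scale is gas-phase electronic energy, from the starting minimum. This step has an activation barrier of 3.4 kcal/mol and 5.2 kcal/mol for the reverse step. The barrier belongs to one initial conformer. Forms with the ligands rearranged were not computed. The second minimum sits 1.8 kcal/mol below the first. The guess for the barrier, 6.0 kcal/mol, was 2.6 kcal/mol too high. The guess for the end minus the start, -8.0 kcal/mol, ended up 6.2 kcal/mol too low.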